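`O=[C:8]1CO[CH2:9][CH2:3]1`

The bonds at issue, C8-H9, C9-H9, C8-C3 and C3-C9, are read off the labelled reaction `O=[C:8]1CO[CH2:9][CH2:3]1>>O=[CH:8]CO[CH:9]=[CH2:3]`. A carbon-hydrogen bond forms, a carbon-carbon bond breaks, a carbon-hydrogen bond breaks and a carbon-carbon single bond becomes a double bond: this pattern the step shares with the other members of its class, steps that start from one molecule, all from two public data sets, all recomputed at one level. The class takes in which changing bonds share an atom and leaves out all else in a structure; in size the members go up to 10 non-hydrogen atoms. The reactant is a cyclic ketone, a neutral five-membered ring of four carbons and one oxygen, with the carbonyl group at C8. The ring has no substituent beyond the carbonyl oxygen. C8 carries that oxygen and is bonded to C3 and to an unlabelled methylene group, which is in turn bonded to the ring oxygen. C3 is a methylene group between C8 and C9. C9 is a second methylene group on the ring oxygen, and H9 is one of its two hydrogens. In the step, C9-H9 breaks and C8-H9 forms, which places H9 on the carbonyl carbon. C8-C3 breaks, and the five-membered ring opens. C3-C9 rises to a double bond. At the saddle point the reacting atoms C8, H9, C9 and C3 form a ring of four atoms. The product `[CH2:3]=[CH:9]OC[CH:8]=O` is an open chain with two new functions: an aldehyde group, whose carbon C8 bears the former H9, and a vinyl ether, in which C9 bears one hydrogen and C3 is a terminal methylene end. The two barriers told here count from the minimum at the reactant end of the path; in this class one molecule passes through the saddle point; all at B3LYP-D3(BJ)/def2-SVP in the gas phase, the geometries and harmonic frequencies too. To the electronic barrier is added the change in zero-point energy, the energy that a molecule's vibrations keep even at absolute zero. A correction of -3.4 kcal/mol leads from this step's barrier of 77.4 kcal/mol in electronic energy to 74.0 kcal/mol with zero-point energy. Among 270 steps of this class the correction runs from -5.7 kcal/mol to -2.9 kcal/mol in four cases of five, with -3.7 kcal/mol as its median; the step told here lies inside that range. With 3.7 kcal/mol taken off, the electronic barrier met the barrier with zero-point energy within 2.0 kcal/mol in at least four of five counted steps; the same serves for a further step of the class. On this step the rule predicts 73.7 kcal/mol, the calculation finds 74.0 kcal/mol, 0.3 kcal/mol away, inside the margin.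

How often such an estimate holds was counted on some computed cases of the class; for further cases it may hold less often.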